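`O=[S:1]1(=O)[CH2:6][C:7](Cl)=[C:2](C(F)F)[CH2:4]1`

Let us start with what you can read straight off the drawing. S1 is a sulfur atom carrying two oxygens, C7 carries a chlorine, C2 carries a difluoromethyl group, and C4 and C6 are methylene carbons, each with two hydrogens. Here is the reaction as drawn: `O=[S:1]1(=O)[CH2:6][C:7](Cl)=[C:2](C(F)F)[CH2:4]1>>O=[S:1]=O.FC(F)[C:2]([C:7](Cl)=[CH2:6])=[CH2:4]`. The step drawn here, read from left to right, is a cheletropic loss of sulfur dioxide from a 3-sulfolene to a diene.

What does the reactant look like as a whole? It is a single ring of five atoms, running S1, C6, C7, C2, C4 and back to S1. The one carbon-carbon double bond of the ring is C7-C2, and each of its two carbons bears one group: the chlorine on C7, the difluoromethyl group on C2. Which atoms stand next to the sulfur? The two methylene carbons, C6 and C4. Each of them has a substituted neighbour: C6 is bonded to C7 with its chlorine, and C4 is bonded to C2 with its difluoromethyl group. You can see, then, that the two sides of the ring differ as drawn, and that the two carbons bonded to S1 carry nothing but hydrogens.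

Now follow the bonds. Which ones break? Two of them: C6-S1 and C4-S1, the bonds that hold the sulfur in the ring. The sulfur departs with its two oxygens as sulfur dioxide, `O=[S:1]=O`, a molecule in which S1 is bonded to oxygen alone. What becomes of the four carbons? They stay joined as a chain, in the order C6, C7, C2, C4. C6-C7 rises to a double bond. C2-C4 rises to a double bond. C7-C2 drops to a single bond. That gives the diene `[CH2:6]=[C:7](Cl)[C:2](=[CH2:4])C(F)F`, with C6 and C4 as its methylene ends. And the groups? The chlorine stays on C7 and the difluoromethyl group stays on C2, so both now sit on the inner carbons of the chain. No new bond joins atoms that were apart in the reactant, and neither product holds a ring. The right side of the arrow therefore shows two molecules, where the left side shows one.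

At B3LYP-D3(BJ)/def2-SVP in the gas phase: electronic energies, counted from the minimum at the reactant end of the path; a bond's progress is the share made of its change in Wiberg bond order between the path's two ends. 21.4 kcal/mol is the barrier, +2.6 kcal/mol the reaction energy. The saddle point has C6-S1 at 2.22 Å (bond order 0.39) and C4-S1 at 2.41 Å (bond order 0.30). On the mean the two breaking bonds have come 54% of their way at the saddle point; the 408 steps of its class computed alike show a median of 54%, eight of ten between 50% and 58%: this step lies inside that span. Up to a reaction energy of +1.1 kcal/mol, their median, these steps make up the half with the lower reaction energies, with saddle points at a median of 54%; the other half at 55%: within a point of each other: in this class the two halves do not part; this step is of the half with the higher reaction energies. Beside two other classes computed alike, from the most downhill on, each with its median reaction energy and the median of how far the bonds have come at its saddle points: 3,848 steps of the kind a Diels-Alder reaction: -34.9 kcal/mol, 35%; 142 steps of the kind a loss of carbon dioxide from a beta-lactone ([2+2] cycloreversion to an alkene): -14.7 kcal/mol, 59%; this step's own class, 408 steps: +1.1 kcal/mol, 54%. A next step of this step's class has 4 points to allow for around the class's median: eight of ten or more of its steps keep within that. A basis as small as def2-SVP describes oxidised sulfur poorly. With the geometries unchanged, a better level, ωB97M-V/def2-TZVP, gives this step a barrier of 35.2 kcal/mol and a reaction energy of +14.7 kcal/mol. At ωB97M-V/def2-TZVP the median reaction energy for this step's class would be about +14 kcal/mol in place of +1.1 kcal/mol.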